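`CS[C:7]1=[C:1](C)[C@@H:2]2[C:9](=O)[O:10][C@H:3]1[C:4](C(F)(F)F)=[CH:6]2`

The bonds that have to be broken are C2-C9 and C3-O10, and the reaction as drawn makes no bond between atoms that were apart: `CS[C:7]1=[C:1](C)[C@@H:2]2[C:9](=O)[O:10][C@H:3]1[C:4](C(F)(F)F)=[CH:6]2>>O=[C:9]=[O:10].CS[c:7]1[cH:3][c:4](C(F)(F)F)[cH:6][cH:2][c:1]1C`. As drawn, from left to right, this step is a retro-Diels-Alder loss of carbon dioxide from the bicyclic adduct of a 2-pyrone and an alkyne. The reactant is a bicycle with two bridgehead carbons, C2 and C3, each carrying one hydrogen, and three bridges of two atoms join them. One bridge runs through C1 and C7, which share a double bond: C1 bears a methyl group and is bonded to C2, while C7 bears a methylthio group and is bonded to C3. Another runs through C6 and C4, which also share a double bond: C6 bears a hydrogen and is bonded to C2, while C4 bears a trifluoromethyl group and is bonded to C3. The third is the lactone link, with the carbonyl carbon C9 bonded to C2 and the ring oxygen O10 bonded to C3. One product is carbon dioxide, made up of C9, its carbonyl oxygen and O10; the C9-O10 bond, single in the reactant, rises to a double bond. The other product is a benzene ring built from C1, C2, C6, C4, C3 and C7. The bonds C2-C6, C2-C1, C4-C3 and C3-C7, drawn single in the reactant, gain double-bond character. In this arene, the trifluoromethyl group on C4 stands para to the methyl group on C1 and meta to the methylthio group on C7. The structures are the gas-phase ones throughout, and a solvent model is laid on them in single-point calculations; the zero of every barrier is the reactant at its lowest located minimum; all barriers rest on electronic energies from B3LYP-D3(BJ)/def2-SVP. In the gas phase this step's barrier is 16.5 kcal/mol; in a conductor-like polarizable continuum model of acetonitrile it is 15.6 kcal/mol; that makes a shift of -0.9 kcal/mol. With 367 steps of this class counted, the shifts centre on a median of -1.0 kcal/mol, with eight of ten inside -1.8 kcal/mol to -0.2 kcal/mol; this step is one of the counted; it lies within that span. As for a further step of this class, take 1.0 kcal/mol off the value in the gas phase, and the result estimates that step's barrier in the conductor-like model of acetonitrile, in most cases within 0.8 kcal/mol, the farthest that the span runs from its median; the margin tells how well the one medium's barrier can stand in for the other's, nothing on the continuum model's accuracy; at 0.8 kcal/mol the margin is over half of the median's 1.0 kcal/mol: the rule says which way the barrier shifts rather than how far. On the present step 16.5 kcal/mol less 1.0 kcal/mol comes out at 15.5 kcal/mol, beside 15.6 kcal/mol computed in the conductor-like model of acetonitrile; the gap, 0.1 kcal/mol, lies inside the margin; the barrier in the gas phase, left as it is, lies 0.9 kcal/mol from the value computed in the conductor-like model of acetonitrile.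

How often such an estimate holds was counted on some computed cases of the class; for further cases it may hold less often.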